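`O=[C:8]1[CH:2]=[C:3](c2ccoc2)[C@@H:4]1Cl`

A: C8-C4 has to break in `O=[C:8]1[CH:2]=[C:3](c2ccoc2)[C@@H:4]1Cl>>O=[C:8]=[CH:2]/[C:3](c1ccoc1)=[CH:4]\Cl`.

B: Is that the one bond that goes?

A: Yes, as drawn it is the one bond that breaks, and no new bond forms between atoms that were apart. The other changes are changes of order. C8-C2 rises to a double bond. C3-C4 rises to a double bond. C2-C3 drops to a single bond.

B: What does that do to the skeleton?

A: The reactant holds a four-membered ring. C8, C2, C3 and C4 make up that ring, and in the product the same atoms form an open chain. C8 ends up with double bonds to oxygen and to C2.

B: And what stays untouched?

A: The furan ring stays on C3, and the chlorine stays on C4. The carbon-oxygen double bond at C8 is drawn on both sides. As drawn, from left to right, this step is an electrocyclic ring opening of a cyclobutenone to a vinylketene.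

B: Then let me put the open questions. How high is the saddle point above the reactant? How does that figure move on the same geometries at other levels? What does a continuum solvent do to it? Where does the step end?

A: The saddle point is one structure, yet its barrier can be quoted as several numbers, each correct in its own setting. We name the setting. Energies are given in electronic energy at ωB97M-V/def2-TZVP//B3LYP-D3(BJ)/def2-SVP in the gas phase, unless something else is named, and a barrier is counted from the reactant at its lowest located minimum.

B: On those terms, how high is it?

A: For this ring opening the calculation finds a barrier in electronic energy above the reactant at its lowest located minimum at ωB97M-V/def2-TZVP//B3LYP-D3(BJ)/def2-SVP in the gas phase that comes to 35.6 kcal/mol.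

B: Same geometries, other levels?

A: The barrier in electronic energy above the reactant at its lowest located minimum in the gas phase, always with the saddle point and the minima on both sides as optimised at B3LYP-D3(BJ)/def2-SVP, comes to 33.4 kcal/mol at B3LYP-D3(BJ)/def2-SVP, 33.6 kcal/mol at B3LYP-D3(BJ)/6-31G(d), 36.6 kcal/mol at ωB97X-D/def2-TZVP and 35.6 kcal/mol at ωB97M-V/def2-TZVP.

B: Take the level that optimised the geometries as the reference. What does the next one on that list do?

A: Set against B3LYP-D3(BJ)/def2-SVP, B3LYP-D3(BJ)/6-31G(d)//B3LYP-D3(BJ)/def2-SVP moves the barrier, counted from the reactant at its lowest located minimum, by 0.1 kcal/mol, which counts as about the same, both in electronic energy in the gas phase.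

B: And the one behind it?

A: Set against B3LYP-D3(BJ)/def2-SVP, ωB97X-D/def2-TZVP//B3LYP-D3(BJ)/def2-SVP raises the barrier, counted from the reactant at its lowest located minimum, by 3.1 kcal/mol, both in electronic energy in the gas phase.

B: Now surround the molecule with a continuum solvent. What comes of the barrier?

A: Going from the gas phase to a conductor-like polarizable continuum model of acetonitrile at B3LYP-D3(BJ)/def2-SVP, in electronic energy, raises the barrier, counted from the reactant at its lowest located minimum, by 1.5 kcal/mol.

B: And a second model of that solvent?

A: Going from the gas phase to the SMD (solvation model based on density) continuum model of acetonitrile at B3LYP-D3(BJ)/def2-SVP, in electronic energy, raises the barrier, counted from the reactant at its lowest located minimum, by 2.0 kcal/mol.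

B: Now the other solvent.

A: Going from the gas phase to a conductor-like polarizable continuum model of toluene at B3LYP-D3(BJ)/def2-SVP, in electronic energy, moves the barrier, counted from the reactant at its lowest located minimum, by 0.8 kcal/mol, which counts as about the same. With the second model, going from the gas phase to the SMD (solvation model based on density) continuum model of toluene at B3LYP-D3(BJ)/def2-SVP, in electronic energy, raises the barrier, counted from the reactant at its lowest located minimum, by 1.4 kcal/mol.

B: Where does the open chain stand against the ring?

A: The ring opening has a reaction energy in electronic energy between the minima at the two ends of the path at B3LYP-D3(BJ)/def2-SVP in the gas phase that comes to -1.0 kcal/mol. The step shows a reaction energy in electronic energy between the minima at the two ends of the path at ωB97M-V/def2-TZVP//B3LYP-D3(BJ)/def2-SVP in the gas phase that comes to 0.7 kcal/mol.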